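Start with the drawn reactant, `[H]/[N:4]=[C:6]([O-:3])\[CH:8]=[NH+:9]/[CH2:5]C`. The ethyl group hangs on N9 through its methylene carbon C5, and N9 carries a hydrogen and the positive formal charge. N9 is doubly bonded to C8, a carbon with one hydrogen, and C8 is singly bonded to C6. C6 holds two heteroatoms: the imine nitrogen N4 with its hydrogen, and O3 with the negative formal charge. Plus and minus therefore sit in the same molecule, with C8 and C6 between N9 and O3.

The product is `[H]/[N:4]=[C:6]([O:3][CH2:5]C)\[CH:8]=[N:9]\[H]`. Here the ethyl group sits on oxygen. The C5-O3 bond forms and the C5-N9 bond breaks, all in the same step. N9 keeps its hydrogen and ends as a neutral imine nitrogen, O3 becomes an ether oxygen, and both formal charges are gone. The whole change reads `[H]/[N:4]=[C:6]([O-:3])\[CH:8]=[NH+:9]/[CH2:5]C>>[H]/[N:4]=[C:6]([O:3][CH2:5]C)\[CH:8]=[N:9]\[H]`.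

The saddle point and the minima on both sides of it were optimised at B3LYP-D3(BJ)/def2-SVP in the gas phase; any other level is a single point on those same structures. Two questions are open. How high is the climb for moving C5 from nitrogen to oxygen? And how far does the number differ between the levels?

A word on bookkeeping comes ahead of the energies: barriers are counted from the minimum at the reactant end of the path; unless something else is named they are given in electronic energy, in the gas phase, at B3LYP-D3(BJ)/def2-SVP.

For the ethyl shift, on the geometries optimised at B3LYP-D3(BJ)/def2-SVP, the saddle point's and those of the minima on both sides, the barrier in electronic energy above the minimum at the reactant end of the path in the gas phase comes to 45.0 kcal/mol at B3LYP-D3(BJ)/def2-SVP, 44.9 kcal/mol at B3LYP/def2-SVP and 44.9 kcal/mol at ωB97M-V/def2-TZVP.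

The energy change across the step comes next. The geometry's own level yields a reaction energy of -10.9 kcal/mol in electronic energy between the minima at the two ends of the path at B3LYP-D3(BJ)/def2-SVP in the gas phase. The single point with the same basis set returns a reaction energy of -11.6 kcal/mol in electronic energy between the minima at the two ends of the path at B3LYP/def2-SVP//B3LYP-D3(BJ)/def2-SVP in the gas phase. The third level has a reaction energy of -14.2 kcal/mol in electronic energy between the minima at the two ends of the path at ωB97M-V/def2-TZVP//B3LYP-D3(BJ)/def2-SVP in the gas phase.

Now the shifts of the barrier against the geometry's own level, in the same order. For the first single point, in electronic energy in the gas phase, the change from B3LYP-D3(BJ)/def2-SVP to B3LYP/def2-SVP//B3LYP-D3(BJ)/def2-SVP moves the barrier, counted from the minimum at the reactant end of the path, by 0.1 kcal/mol, which counts as about the same. For the second, in electronic energy in the gas phase, the change from B3LYP-D3(BJ)/def2-SVP to ωB97M-V/def2-TZVP//B3LYP-D3(BJ)/def2-SVP moves the barrier, counted from the minimum at the reactant end of the path, by 0.1 kcal/mol, which counts as about the same.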